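In `c1csc([C:9]#[N+:7][O-:5])c1.OC[C:1]#[CH:4]>>OC[c:1]1[o:5][n:7][c:9](-c2cccs2)[cH:4]1`, the groups on the reacting atoms can be read straight from the drawing. On one side stands `[O-:5][N+:7]#[C:9]c1cccs1`: C9 carries a thiophene ring through a carbon-carbon single bond, N7 is joined to C9 by a triple bond and holds the formal positive charge, and O5, the terminal atom of the chain, holds the formal negative charge. On the other side stands `[CH:4]#[C:1]CO`: C1 carries a hydroxymethyl group, C4 carries a hydrogen, and a triple bond links the two. O5 carries no further group at all.

As drawn, from left to right, this step is a 1,3-dipolar cycloaddition of a nitrile oxide to an alkyne.

The drawing fixes which atoms pair up. Two bonds form, C9-C4 and O5-C1, so the carbon bearing the thiophene ring is joined to the terminal alkyne carbon, and the carbon bearing the hydroxymethyl group is joined to O5. In the product C1, O5, N7, C9 and C4 make up one ring, with O5 bonded to N7 and C4 standing between C1 and C9. C9-N7 and C4-C1, triple as drawn in the partners, are both ring bonds in the product. The formal charges on N7 and O5 are absent from the product as drawn. The drawing leaves the path itself open.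

Throughout, the level is B3LYP-D3(BJ)/def2-SVP in the gas phase, the energies are given in electronic energy and a barrier is counted from the complex of the two partners, unless something else is named. The bond orders are of Wiberg's kind, in the IAO basis and the charges are IAO charges.

The two pairs of atoms to read along the path are C9 with C4 and O5 with C1. 2% into the stretch of the path in which the bonds change, the electronic energy at B3LYP-D3(BJ)/def2-SVP in the gas phase stands at 11.5 kcal/mol above the complex of the two partners; C9-C4 is 2.44 Å long (bond order 0.08), O5-C1 is 2.64 Å long (0.05).

Where does the transition state lie? The transition state is reached at 22% of the stretch of the path in which the bonds change.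

How high does it stand? The saddle point carries a barrier of 15.7 kcal/mol above the complex of the two partners, in electronic energy at B3LYP-D3(BJ)/def2-SVP in the gas phase. The calculation also gives a barrier of 18.4 kcal/mol above the complex of the two partners, in electronic energy at ωB97M-V/def2-TZVP//B3LYP-D3(BJ)/def2-SVP in the gas phase.

How far have the two forming bonds come at the transition state? At the transition state the two forming bonds stand, on average, at 19% of their change in bond order; under 40% counts as early and over 60% as late, so it is early; the per cent of the stretch measures something else, the place on the way.

Do C9-C4 and O5-C1 change together or one after the other? Along the path C9-C4 changes before O5-C1. C9-C4 has made half of its change by 39% of the stretch of the path in which the bonds change, and O5-C1 has made half of its change by 59% of that stretch. Along the path the bonds change in one stage.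

Then the same pairs, C9 with C4 and O5 with C1, once more. 97% into the stretch of the path in which the bonds change, the electronic energy at B3LYP-D3(BJ)/def2-SVP in the gas phase stands at 60.6 kcal/mol below the complex of the two partners; C9-C4 is 1.47 Å long (bond order 1.16), O5-C1 is 1.48 Å long (1.01).

The point at 97% of that stretch is not the path's end: its energy stands 12.1 kcal/mol above the minimum at the product end of the path. The step as a whole has a reaction energy of -72.7 kcal/mol between the minima at the two ends of the path, in electronic energy at B3LYP-D3(BJ)/def2-SVP in the gas phase.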